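Read the groups at the reacting atoms off the drawing: `C/[C-:5]=[C:8](\N)[N@H+:2](N)[CH2:3]C>>C/[C:5](=[C:8](\N)[NH:2]N)[CH2:3]C`. The steps of one class all share one pattern of changing bonds between the same elements; in this step a carbon-carbon bond forms and a carbon-nitrogen bond breaks; the members are steps that start from one molecule, taken from a public data set and computed anew. The class takes in which changing bonds share an atom and leaves out all else in a structure; in size the members go up to 10 non-hydrogen atoms. The reactant is one neutral molecule that carries two formal charges, a minus on C5 and a plus on N2. C5 is a doubly bonded carbon with a methyl group on it, and its double bond runs to C8. C8 carries an amino group and is bonded to N2, which puts C8 between the two charged atoms. N2 holds four substituents: a hydrogen, an amino group, C8 and an ethyl group, tied on through its methylene end, C3. That methylene carbon is the atom that changes partners. The C3-N2 bond breaks and the C3-C5 bond forms, which hands the ethyl group from the nitrogen to the carbon at the other end of the three-atom chain C5, C8, N2. The product is an uncharged molecule in which C5 bears the ethyl group beside its methyl group, and N2 is a neutral nitrogen with its hydrogen, its amino group and C8. In this class one molecule passes through the saddle point; its barriers here are measured from the minimum at the reactant end of the path, at B3LYP-D3(BJ)/def2-SVP, gas phase, on that level's own geometries and harmonic frequencies. Zero-point energy is what a molecule's vibrations keep at absolute zero; a barrier takes in its change from starting point to saddle point. With zero-point energy the barrier of this step reads 40.4 kcal/mol, in electronic energy 42.3 kcal/mol: they differ by the correction, -1.9 kcal/mol. 135 steps counted for the class: a median correction of -1.7 kcal/mol, four in five between -2.8 kcal/mol and -1.0 kcal/mol; this step's correction lies inside that range. A margin of 1.1 kcal/mol around the electronic barrier less 1.7 kcal/mol took in at least four in five of these steps: keep it for a further step. Here: 42.3 kcal/mol less 1.7 kcal/mol leaves 40.6 kcal/mol, against 40.4 kcal/mol computed: 0.2 kcal/mol apart, inside the margin.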